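I look at the drawing: `COC(=O)CCCC#CCC[OH:7].CC(C)[C:2](=O)[n+:1]1ccc(N2CCCC2)cc1.CC(C)[C:5](=O)[O-:8]>>COC(=O)CCCC#CCC[O:7][C:2](=O)C(C)C.CC(C)[C:5](=O)[OH:8].c1c[n:1]ccc1N1CCCC1`. C2 is a carbonyl carbon. It bears an isopropyl group and the ring nitrogen N1, and N1 carries the formal positive charge. The pyrrolidine ring sits para to N1. O7 is the hydroxyl oxygen of the substrate, two methylene groups from the alkyne, and H7 sits on it. The far end of the substrate holds a methyl ester. O8 is an oxygen of the isobutyrate, bonded to C5, and it carries the formal negative charge.

The drawing shows an acyl transfer from an acyl pyridinium ion to an alcohol, with a carboxylate taking the proton.

Now the bonds. O7-C2 forms. C2-N1 breaks. O7-H7 breaks. H7-O8 forms. So C2 changes partner, and H7 changes partner. I have four questions. How long is the new bond at C2 in the transition state? How long is the bond from C2 to N1 there? Where does H7 stand between O7 and O8? How high is the barrier?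

I take C2 now. The optimised structure shows an O7-C2 separation of 1.95 Å at the saddle, set beside an O7-C2 separation of 1.36 Å at the end of the path. For the bond to N1, I put a C2-N1 distance of 1.49 Å at the path's start next to a C2-N1 distance of 1.53 Å at the saddle.

Now H7. On the side of the alcohol, the computation yields O7-H7 measuring 1.01 Å at the reactant end of the path next to an O7-H7 distance of 1.11 Å at the saddle point. On the side of the isobutyrate, I read an H7-O8 distance of 1.31 Å in the transition structure, and then an H7-O8 distance of 0.98 Å at the end of the path.

How far has each bond changed? Here GFN2-xTB supplied the Wiberg bond orders. The two new bonds show a bond order of 0.31 for O7-C2 in the transition structure and a bond order of 0.31 for H7-O8. The two bonds that break show a bond order of 0.82 for C2-N1 and a bond order of 0.52 for O7-H7. Inside the isobutyrate, I note a bond order of 1.36 for C5-O8.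

Now the height. Both geometries and energies rest on a neural network potential named OrbMol v2. The potential imitates ωB97M-V/def2-TZVPD. A small network trained on like steps at the potential's target DFT level corrected the electronic energies. The zero is the minimum at the start of the path, with gas-phase electronic energy; at the start of the path the molecules form a single complex. This step has a barrier of 2.6 kcal/mol. Where does the step come out? I get an energy change of -19.1 kcal/mol between the minima at either end, the products lying together as one complex. The start is one located arrangement of the partners, in one conformer, which need not be the lowest. Zero-point energy is not part of the electronic energies, while a hydrogen moves in this step. In one direction, forward or back, the barrier lies near the error of the method. At the end of this path the pyridine has left the carbon; a shallow tetrahedral adduct on the way is not ruled out at the reference level.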